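On seeing `C[c:9]1[cH:1][cH:7]c(=O)o[cH:2]1.COB(OC)[C:8]#[CH:6]>>COB(OC)[C:8]1=[CH:6][C@H:7]2C(=O)O[C@@H:2]1[C:9](C)=[CH:1]2`, the forecaster pictured a single cyclic array with both new bonds partly made. As drawn, from left to right, this step is a Diels-Alder reaction of a 2-pyrone with an alkyne. Partner A is `C[c:9]1[cH:1][cH:7]c(=O)o[cH:2]1`, which bears C1, C2, C7 and C9, and partner B is `[CH:6]#[C:8]B(OC)OC`, which bears C6 and C8. In partner A the ring oxygen joins C2 to the carbonyl carbon, and that carbonyl carbon is bonded to C7. C9 carries the methyl group and is bonded to C2, while C1 links C9 to C7, so the four carbons C2, C9, C1 and C7 form an unbroken chain along one side of the ring. In partner B, C8 carries the boron with its two methoxy groups, and C6 is the terminal carbon of the triple bond. Two bonds form, C7-C6 and C2-C8. The product `COB(OC)[C:8]1=[CH:6][C@@H:7]2[CH:1]=[C:9](C)[C@H:2]1OC2=O` is drawn with a double bond between C6 and C8 and another between C1 and C9, and the ring oxygen and the carbonyl carbon now bridge C2 and C7.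

The forecaster reasoned that the ring oxygen would push density onto C2 and that the carbonyl group would pull density from C7, which is probably mistaken: in the usual picture these groups make C7 the electron-rich end of the diene and C2 the electron-poor one. It reasoned that the empty p orbital on boron would lower the unoccupied orbital of the alkyne and place its largest lobe on C6. The forecaster expected C8 to be the more encumbered carbon because it bears the boron. The forecaster concluded that C7-C6 should be the shorter of the two new bonds at the transition state. Both new bonds should stand short of full bonding, and the forecaster judged the transition state to be central. The forecaster argued that an alkyne should be a poorer partner than an alkene because the loss of triple-bond character would have to be paid for at the outset. It also reasoned that partner A should give up some of the stabilisation of its ring on reacting. The forecaster thought that the boron group would help only in part, and it judged the barrier from these costs.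

The energies of the step come from the calculation. The level is ωB97M-V/def2-TZVP//B3LYP-D3(BJ)/def2-SVP in the gas phase and the energies are given in electronic energy, unless something else is named; a barrier is counted from the separated molecules. Over the whole step the calculation finds a reaction energy in electronic energy between the separate, relaxed molecules of the two sides at ωB97M-V/def2-TZVP//B3LYP-D3(BJ)/def2-SVP in the gas phase that comes to -37.0 kcal/mol. The height of the saddle point is the next question. With the saddle point and the minima on both sides kept as optimised at B3LYP-D3(BJ)/def2-SVP, the barrier in electronic energy above the separated molecules in the gas phase comes to 14.0 kcal/mol at B3LYP-D3(BJ)/def2-SVP, 18.3 kcal/mol at B3LYP-D3(BJ)/def2-TZVP, 17.6 kcal/mol at M06-2X/6-311+G(d,p), 17.5 kcal/mol at ωB97X-D/def2-SVP and 19.0 kcal/mol at ωB97M-V/def2-TZVP. The blind forecast of 24.0 kcal/mol for the barrier in electronic energy above the separated molecules at ωB97M-V/def2-TZVP//B3LYP-D3(BJ)/def2-SVP in the gas phase was 5.0 kcal/mol too high. For the frontier orbitals of the two partners, the gap from the HOMO of partner A to the LUMO of partner B at B3LYP-D3(BJ)/def2-SVP, 6.1 eV, and the gap from the HOMO of partner B to the LUMO of partner A at B3LYP-D3(BJ)/def2-SVP, 5.9 eV, are about the same.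

The geometry of the saddle point comes next. At the terminal carbon of partner B, the optimised structure has C7-C6 measuring 2.08 Å at the transition state. The forecast of 2.12 Å for C7-C6 was 0.04 Å too long, which counts as a hit. At the carbon that carries the boron, the same structure has C2-C8 measuring 2.31 Å. The forecast of 2.28 Å for C2-C8 was 0.03 Å too short, which counts as a hit. The product end of the path has C7-C6 measuring 1.52 Å at the product end of the path and C2-C8 measuring 1.53 Å.

How far the bonds have come at the saddle point needs a measure of bonding. The bond orders are of Wiberg's kind, in the IAO basis and the charges are IAO charges, at B3LYP-D3(BJ)/def2-SVP. Along the path the bonds change in one stage. The next thing to look at is the charge on each partner. Partner A has given up 0.05 e of charge at the transition state, and partner B has taken up 0.05 e of charge at the transition state. The ring of partner A shows a bond order of 1.45 for C1-C9 at the transition state, a bond order of 1.33 for C7-C1 and a bond order of 1.35 for C9-C2. The two carbons of partner B show a bond order of 2.40 for C6-C8. The two new bonds stand at a bond order of 0.42 for C7-C6 and a bond order of 0.30 for C2-C8. C7-C6 has made 42% of its change in bond order, and C2-C8 has made 31% of its change in bond order. The two forming bonds have made 37% of their change in bond order on average, with a synchronicity of 0.85 at the transition state. The blind forecast that the transition state would be central does not hold: the transition state is early.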